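The forecaster could see the structures and the bonds that change, and it could see the level and the medium; it could see no number of the calculation. It had this drawing: `[CH2:8]=[NH+:2][CH2-:3].COC(OC)/[CH:6]=[CH:5]\C>>COC(OC)[C@@H:6]1[CH2:3][NH:2][CH2:8][C@@H:5]1C`.

The step drawn here, read from left to right, is a 1,3-dipolar cycloaddition of an azomethine ylide to an alkene.

Partner A is `[CH2:8]=[NH+:2][CH2-:3]`, which bears N2, C3 and C8, and partner B is `C/[CH:5]=[CH:6]\C(OC)OC`, which bears C5 and C6. Read off the drawing, C8 and C3 are the two carbon ends of partner A, with N2 between them, and C5 and C6 are the two carbons of the double bond in partner B. C6 carries the dimethyl acetal group and C5 carries the methyl group. Two bonds form, C8-C5 and C3-C6, and a five-membered ring closes with N2 in it. C5-C6 drops to a single bond and C8-N2 drops to a single bond.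

What barrier should this pair face? The forecaster judged partner A to be very electron-rich, with a high-lying occupied orbital. It reasoned that this partner should be highly reactive. It also judged that neither group on partner B would be a strong activating acceptor. The methyl group should donate mildly and the acetal group should withdraw mildly by induction. It expected the two cis groups to hamper the approach. The forecaster concluded that the barrier should stand somewhat above that of a plain alkene.

How far apart should the reacting carbons stand at the transition state? The forecaster pictured long forming bonds of unequal length. It judged the acetal-bearing carbon C6 to be the more electrophilic end of the double bond, probably mistakenly, as the usual picture makes C5 that end. It expected C3 to approach C6 closely, and it expected C8 to stay farther from C5.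

What kind of transition state should that make? The forecaster reasoned that a partner this reactive and a reaction this exothermic should give a reactant-like structure. It concluded that the transition state should be early.

Now the distances in the optimised saddle point. The structure has C8-C5 at 2.51 Å at the transition state. The forecast of 2.36 Å for C8-C5 proved 0.15 Å too short, which counts as a hit. For the other new bond the calculation shows C3-C6 at 2.51 Å. The forecast of 2.22 Å for C3-C6 proved 0.29 Å too short. The ring at the end of the path has C8-C5 at 1.54 Å at the product end of the path and C3-C6 at 1.56 Å.

How far have these bonds come at that point? Charges are IAO charges and bond orders are Wiberg bond orders in the IAO basis, at B3LYP-D3(BJ)/def2-SVP. The new bonds carry a C8-C5 bond order of 0.23 at the transition state and a C3-C6 bond order of 0.22. C8-C5 and C3-C6 are about equally far along at the transition state. The bonds inside the partners stand at a C5-C6 bond order of 1.66 at the transition state, a C8-N2 bond order of 1.34 and an N2-C3 bond order of 1.37. The two forming bonds have made 22% of their change in bond order on average. The blind forecast that the transition state would be early holds: the transition state is early.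

What has happened to the charge by then? Partner A has given up 0.13 e of charge at the transition state, and partner B has taken up 0.13 e of charge at the transition state.

How much energy is involved, and how high is the climb? Unless something else is named, an energy here is an electronic energy with zero-point energy at ωB97M-V/def2-TZVP on geometries from B3LYP-D3(BJ)/def2-SVP in the gas phase and a barrier is counted from the separated molecules. For the whole step the calculation arrives at a reaction energy that comes to -67.2 kcal/mol in electronic energy with zero-point energy between the separate, relaxed molecules of the two sides at ωB97M-V/def2-TZVP//B3LYP-D3(BJ)/def2-SVP in the gas phase. The saddle point comes with a 5.3 kcal/mol barrier in electronic energy with zero-point energy above the complex of the two partners at ωB97M-V/def2-TZVP//B3LYP-D3(BJ)/def2-SVP in the gas phase. The reference figure for the same saddle point is a 1.7 kcal/mol barrier in electronic energy with zero-point energy above the separated molecules at ωB97M-V/def2-TZVP//B3LYP-D3(BJ)/def2-SVP in the gas phase. The blind forecast of 9.0 kcal/mol for the barrier in electronic energy with zero-point energy above the separated molecules at ωB97M-V/def2-TZVP//B3LYP-D3(BJ)/def2-SVP in the gas phase proved 7.3 kcal/mol too high.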